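`[CH:8]#[N+:1][O-:2].C[CH:3]=[S:7]>>C[C@@H:3]1[O:2][N:1]=[CH:8][S:7]1`

`Br[C:8]#[N+:1][O-:2].C[CH:3]=[S:7]>>C[C@@H:3]1[O:2][N:1]=[C:8](Br)[S:7]1`

The pair shown is made of two reactions of a single class: each time, from left to right as drawn, a 1,3-dipolar cycloaddition of a nitrile oxide to a thiocarbonyl group.

The single change between the two reactions is one group: a hydrogen atom in the hydrogen member, a bromine atom in the bromo member. The left-hand side of each holds two molecules: the nitrile oxide, with its chain C8, N1, O2, and the thiocarbonyl compound, whose C3 carries a methyl group and a double bond to S7. The right-hand side holds one molecule, a ring of five atoms running C3, O2, N1, C8, S7. Two bonds are new there: C8-S7 and O2-C3. No bond is gone entirely. S7-C3 drops to a single bond, and C8-N1, triple on the left, drops to a double bond. The formal charges on N1 and O2 are gone. The varied group sits on C8, an atom whose bonds change: at the end of the nitrile oxide chain on the left, on the ring carbon between N1 and S7 on the right.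

Lower means further towards the negative; at 1.0 kcal/mol or less apart, two reaction energies are too close to call; the level B3LYP-D3(BJ)/def2-SVP and the gas phase are common to the four reaction energies; structures are not part of the comparison: reactants and products are those of B3LYP-D3(BJ)/def2-SVP, and so are the harmonic frequencies; one definition serves both members: right-hand side less left-hand side, taken between the separate, relaxed molecules of the two sides; free energy is meant at 298.15 K, with each molecule as an ideal gas at 1 atm; two molecules end as one in both reactions: translation and rotation are given up for vibration, a loss of entropy that the free energy counts and the electronic energy does not. The hydrogen member's reaction energy in electronic energy amounts to -41.9 kcal/mol, the bromo member's to -47.1 kcal/mol: a difference of 5.2 kcal/mol, and the bromo member lies lower. Taken in free energy, the reaction energy is -25.5 kcal/mol in the hydrogen member's case and -30.8 kcal/mol in the bromo member's: a difference of 5.3 kcal/mol, and the bromo member lies lower. The bromo member's reaction energy less the hydrogen member's equals the energy of an exchange on paper, in which the bromo member's reaction runs forwards and the hydrogen member's backwards. As the kind of energy changes, the hydrogen member's reaction energy shifts by +16.4 kcal/mol, the bromo member's by +16.3 kcal/mol; with its sign, the difference is -5.2 kcal/mol before and -5.3 kcal/mol after the change, 0.1 kcal/mol apart. In this class, where 83 pairs of 59 reactions are counted, one reaction energy shifts by 16.4 kcal/mol and a pair's difference by 0.8 kcal/mol (median sizes); in eight pairs out of ten the difference changes by 1.0 kcal/mol at most; 55 pairs can be ranked in electronic energy, and in free energy the ranking is unchanged in 53, reversed in none and lost, as too close, in 2; this pair is one of the pairs counted for the class. For one more pair from the class, the difference in free energy can be put equal to the one in electronic energy, a rule that is off by 1.0 kcal/mol or less eight times out of ten; the ranking is kept in 53 of 55 ranked pairs; single reaction energies are shifted at least twice as much, 16.4 kcal/mol against 0.8 kcal/mol in the median; the accuracy of the harmonic treatment is not what these counts test. Held against that rule, this pair's difference changes by 0.1 kcal/mol, within the rule's 1.0 kcal/mol; and the bromo member keeps the lower reaction energy from electronic energy to free energy.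

How often such an estimate holds was counted on some computed cases of the class; for further cases it may hold less often.

On the same geometries the more reliable ωB97M-V/def2-TZVP gives electronic reaction energies of -48.6 kcal/mol for the hydrogen member and -55.2 kcal/mol for the bromo member.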